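`COCc1ccc([C:6]#[N+:1][S-:5])cc1.C[CH:2]=[CH2:8]`

Start with what sits where. C6 carries a benzene ring with a methoxymethyl group at the para position, and it is joined to N1, which bears S5. N1 has a formal positive charge and S5 a formal negative one. In propene, C2 carries the methyl group and C8 is a bare methylene end. Written out, the step is `COCc1ccc([C:6]#[N+:1][S-:5])cc1.C[CH:2]=[CH2:8]>>COCc1ccc([C:6]2=[N:1][S:5][C@H:2](C)[CH2:8]2)cc1`.

The step drawn here, read from left to right, is a 1,3-dipolar cycloaddition of a nitrile sulfide to an alkene.

Two bonds form, C6-C8 and S5-C2, while C6-N1 drops from a triple to a double bond and C8-C2 drops to a single bond. The product holds a five-membered ring.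

What can be said of the energies from the structures alone? The forecaster reasoned that the aryl group on C6 would delocalize the dipole somewhat. It expected the remote methoxymethyl group to leave the dipole almost untouched. The methyl group on C2 should add a slight cost. The forecaster concluded that the barrier should carry only such small penalties. It reasoned that two new sigma bonds would more than pay for the alkene pi bond and the weak pi system of the dipole. The forecaster expected a strongly downhill reaction, tempered by a carbon-sulfur bond weaker than a carbon-oxygen bond.

Before any height can be trusted, what is being counted has to be fixed. Barriers are counted from the separated molecules; unless something else is named they are given in electronic energy, in the gas phase, at ωB97M-V/def2-TZVP//B3LYP-D3(BJ)/def2-SVP. How high, then, is the saddle point? The calculation arrives at a barrier in electronic energy above the separated molecules at ωB97M-V/def2-TZVP//B3LYP-D3(BJ)/def2-SVP in the gas phase that comes to 9.7 kcal/mol. The blind forecast of 12.0 kcal/mol for the barrier in electronic energy above the separated molecules at ωB97M-V/def2-TZVP//B3LYP-D3(BJ)/def2-SVP in the gas phase came out 2.3 kcal/mol too high.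

Does the starting point matter? The two molecules also meet in a complex, a minimum of its own at the reactant end of the path. That start yields a barrier in electronic energy above the complex of the two partners at ωB97M-V/def2-TZVP//B3LYP-D3(BJ)/def2-SVP in the gas phase that comes to 14.7 kcal/mol. How far apart do the two zeros lie on the geometry's own footing? Counted from the complex of the two partners the barrier in electronic energy at B3LYP-D3(BJ)/def2-SVP in the gas phase is 6.4 kcal/mol higher than counted from the separated molecules. One caution: in a basis of this size each partner borrows the other's basis functions once the two are close, which lowers the complex and the transition state by a few kcal/mol against the separated molecules (basis-set superposition).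

Does the height also depend on the method? With the saddle point and the minima on both sides kept as optimised at B3LYP-D3(BJ)/def2-SVP, the barrier in electronic energy above the separated molecules in the gas phase comes to 5.1 kcal/mol at B3LYP-D3(BJ)/def2-SVP, 13.1 kcal/mol at B3LYP/6-31G(d), 4.5 kcal/mol at PBE0-D3(BJ)/def2-SVP, 10.5 kcal/mol at ωB97X-D/6-311+G(d,p) and 9.7 kcal/mol at ωB97M-V/def2-TZVP. How far does each move go? First, in electronic energy in the gas phase, the change from B3LYP-D3(BJ)/def2-SVP to B3LYP/6-31G(d)//B3LYP-D3(BJ)/def2-SVP raises the barrier, counted from the separated molecules, by 8.0 kcal/mol. Next, in electronic energy in the gas phase, the change from B3LYP-D3(BJ)/def2-SVP to PBE0-D3(BJ)/def2-SVP//B3LYP-D3(BJ)/def2-SVP moves the barrier, counted from the separated molecules, by 0.6 kcal/mol, which counts as about the same. Then, in electronic energy in the gas phase, the change from B3LYP-D3(BJ)/def2-SVP to ωB97X-D/6-311+G(d,p)//B3LYP-D3(BJ)/def2-SVP raises the barrier, counted from the separated molecules, by 5.4 kcal/mol.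

Where does the step lead? The path closes with a -47.3 kcal/mol reaction energy in electronic energy between the minima at the two ends of the path at ωB97M-V/def2-TZVP//B3LYP-D3(BJ)/def2-SVP in the gas phase. Beside it stands a -38.3 kcal/mol reaction energy in electronic energy between the minima at the two ends of the path at B3LYP-D3(BJ)/def2-SVP in the gas phase. The calculation also holds a -52.3 kcal/mol reaction energy in electronic energy between the separate, relaxed molecules of the two sides at ωB97M-V/def2-TZVP//B3LYP-D3(BJ)/def2-SVP in the gas phase. The blind forecast of -48.0 kcal/mol for the reaction energy in electronic energy between the separate, relaxed molecules of the two sides at ωB97M-V/def2-TZVP//B3LYP-D3(BJ)/def2-SVP in the gas phase came out 4.3 kcal/mol too high.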